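`O=[S@@:1]1[CH2:5][C:4](c2cccc(F)c2)=[CH:3][CH2:6][O:8]1`

The six atoms S1, C5, C4, C3, C6 and O8 form the ring in which the bonds change, closed by the link from O8 back to S1. The one carbon-carbon double bond of this ring lies between C4 and C3, and C4 also bears an aryl ring with fluorine in the meta position. C5 and C6 are methylene carbons: C5 stands between C4 and S1, C6 between C3 and O8. S1 also carries an oxygen outside the ring, doubly bonded.

The step as drawn runs `O=[S@@:1]1[CH2:5][C:4](c2cccc(F)c2)=[CH:3][CH2:6][O:8]1>>O=[S:1]=[O:8].Fc1cccc([C:4](=[CH2:5])[CH:3]=[CH2:6])c1`. As drawn, from left to right, this step is a retro-hetero-Diels-Alder loss of sulfur dioxide from a sultine to a diene.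

Setting the two sides against each other, two bonds break, C5-S1 and C6-O8. Each joins a carbon to a heteroatom of the ring, so the ring opens into two molecules. On one side S1 and O8 stay joined, and O8-S1 rises to a double bond, which gives sulfur dioxide. On the other side C5-C4 rises to a double bond, C3-C6 rises to a double bond, and C4-C3 drops to a single bond. The four carbons C5, C4, C3 and C6 thus make up the diene, with the aryl ring on C4.

The drawings leave open how high the path climbs and where along it the transition state stands. Throughout, energies are given in electronic energy at B3LYP-D3(BJ)/def2-SVP in the gas phase, unless something else is named, and a barrier is counted from the minimum at the reactant end of the path. For the bonds, charges are IAO charges and bond orders are Wiberg bond orders in the IAO basis.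

The atoms to look at are C5 and C6, each bonded to a heteroatom of the ring at the reactant end. Along the path, 26% into the stretch of the path in which the bonds change, the electronic energy at B3LYP-D3(BJ)/def2-SVP in the gas phase stands at 9.4 kcal/mol above the minimum at the reactant end of the path; C5-S1 is 2.05 Å long (bond order 0.68), C6-O8 is 1.62 Å long (0.78). The path has a single stage.

How high is the barrier of this step? The calculation arrives at a barrier in electronic energy above the minimum at the reactant end of the path at B3LYP-D3(BJ)/def2-SVP in the gas phase that comes to 19.0 kcal/mol. Beside it stands a barrier in electronic energy above the minimum at the reactant end of the path at ωB97M-V/def2-TZVP//B3LYP-D3(BJ)/def2-SVP in the gas phase that comes to 23.3 kcal/mol.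

Where does the transition state lie? The transition state lies at 52% of the stretch of the path in which the bonds change. How far have the two breaking bonds come at the transition state? The two breaking bonds have made 57% of their change in bond order at the transition state, on average: by that measure (under 40% early, over 60% late) it is central; where it lies on the way, in per cent of the stretch, is another measure.

Returning to C5 and C6, 52% into the stretch of the path in which the bonds change, the electronic energy at B3LYP-D3(BJ)/def2-SVP in the gas phase stands at 19.0 kcal/mol above the minimum at the reactant end of the path; C5-S1 is 2.21 Å long (bond order 0.45), C6-O8 is 2.01 Å long (0.37). At 52% of that stretch the path is not yet at its end: the energy there lies 9.4 kcal/mol above the minimum at the product end of the path. The calculation assigns the step as a whole a 9.6 kcal/mol reaction energy in electronic energy between the minima at the two ends of the path at B3LYP-D3(BJ)/def2-SVP in the gas phase.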